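The question is which bonds the step `c1ccc([C:1]([CH:2]=[C:6]=[O:4])=[O:10])cc1.C=C[CH:7]=[O:5]>>C=C[C@@H:7]1[O:10][C:1](c2ccccc2)=[CH:2][C:6](=[O:4])[O:5]1` makes and loses, between which labelled atoms, and what the calculation gives for it.

On the left stands `[O:4]=[C:6]=[CH:2][C:1](=[O:10])c1ccccc1`, where C2 carries one hydrogen and a benzoyl group. The carbonyl carbon of that group is C1, which bears the phenyl ring and holds O10 by a double bond. C2 is double-bonded to the ketene carbon C6, and C6 is double-bonded to O4. Its partner `C=C[CH:7]=[O:5]` is an aldehyde: the carbonyl carbon C7 carries one hydrogen and a vinyl group and holds O5 by a double bond.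

As drawn, from left to right, this step is a [4+2] cycloaddition of an alpha-oxoketene with a carbonyl compound to a 1,3-dioxin-4-one.

Two bonds form. The new bond O10-C7 joins the benzoyl oxygen to the aldehyde carbon, and the new bond C6-O5 joins the ketene carbon to the aldehyde oxygen. No bond breaks as drawn. C7-O5 drops to a single bond, O10-C1 drops to a single bond, and C2-C6 drops to a single bond, while C1-C2 rises to a double bond.

The product `C=C[C@H:7]1[O:5][C:6](=[O:4])[CH:2]=[C:1](c2ccccc2)[O:10]1` has a six-membered ring. C7 now bears the oxygens O10 and O5 beside its hydrogen and vinyl group, and it is a stereocentre, drawn with one configuration. C6 is an ester carbon, with O4 as its carbonyl oxygen and O5 as its ring oxygen. C1 is an alkene carbon bearing the phenyl ring and O10.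

A reaction energy is the difference between the separate, relaxed molecules of the two sides; one set of geometries, optimised at B3LYP-D3(BJ)/def2-SVP, serves both levels; all energies are electronic energies in the gas phase.

For this step the calculation gives a reaction energy of -28.7 kcal/mol at B3LYP-D3(BJ)/def2-SVP and of -21.6 kcal/mol at B3LYP-D3(BJ)/def2-TZVP: the reaction energy shifts by +7.1 kcal/mol.

In this class, with 473 steps counted, the same change of level shifts the reaction energy by +7.6 kcal/mol in the median, by +6.4 kcal/mol to +9.2 kcal/mol in eight of ten; among those counted, this step lies inside that span.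

On a further step of the class, the class's rule gives that step's reaction energy at B3LYP-D3(BJ)/def2-TZVP as the one at B3LYP-D3(BJ)/def2-SVP plus 7.6 kcal/mol, with a margin of 1.6 kcal/mol, as far as that span reaches from the median; the margin tells how well the one level can stand in for the other in this class, not how accurate either is.

For this step the rule yields -28.7 kcal/mol plus 7.6 kcal/mol, that is -21.1 kcal/mol; the value computed at B3LYP-D3(BJ)/def2-TZVP is -21.6 kcal/mol; the two values lie 0.5 kcal/mol apart, inside the margin. With the geometries unchanged, a better level, ωB97M-V/def2-TZVP, gives this step a reaction energy of -27.6 kcal/mol.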